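Let us put the step on the board: `CC(=O)/[CH:1]=[S+:5]/[O-:4].C[C:8](C)=[CH:3]CC#N>>CC(=O)[C@H:1]1[S:5][O:4][C:8](C)(C)[C@@H:3]1CC#N`. On the left, C1 carries a hydrogen and an acetyl group and is double-bonded to S5, which also holds O4. On the alkene, C8 carries two methyl groups, and C3 carries a hydrogen and the cyanomethyl group. The step drawn here, read from left to right, is a 1,3-dipolar cycloaddition of a sulfine (a thiocarbonyl oxide) to an alkene. This sulfine has two forms, and this step starts from the one with the larger group on carbon across from the oxygen; its barrier and reaction energy count from that form alone. Reading across the arrow, two bonds form, C1-C3 and O4-C8. C1-S5 drops to a single bond, and C3-C8 drops to a single bond. The product on the right holds a ring of five atoms: C1, C3, C8, O4 and S5. The saddle point between the two ends has the exo shape, with the carbonyl group on C1 s-trans.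

How high does this saddle point stand, and counted from where? Does one number say it all? We fix our count now. Unless the sentence names something else, read every energy as electronic energy at ωB97M-V/def2-TZVP on geometries from B3LYP-D3(BJ)/def2-SVP in the gas phase and every barrier as measured from the separated molecules. The calculation arrives at a barrier of 15.3 kcal/mol at ωB97M-V/def2-TZVP//B3LYP-D3(BJ)/def2-SVP in the gas phase, in electronic energy, above the separated molecules.

The two partners also form a complex, the minimum at the reactant end of the path, and that minimum is a starting point of its own. From that minimum the calculation finds a barrier of 21.2 kcal/mol at ωB97M-V/def2-TZVP//B3LYP-D3(BJ)/def2-SVP in the gas phase, in electronic energy, above the complex of the two partners. Two zeros now stand on the board for this one saddle point. How far apart do they lie? Counted from the complex of the two partners the barrier in electronic energy at B3LYP-D3(BJ)/def2-SVP in the gas phase is 9.3 kcal/mol higher than counted from the separated molecules. One caution: in a basis of this size each partner borrows the other's basis functions once the two are close, which lowers the complex and the transition state by a few kcal/mol against the separated molecules (basis-set superposition).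

Now we hold the structures still and change only the level of theory. Keeping the structures of the saddle point and of the minima on both sides as B3LYP-D3(BJ)/def2-SVP gave them, the barrier in electronic energy above the separated molecules in the gas phase is 4.3 kcal/mol at B3LYP-D3(BJ)/def2-SVP, 4.5 kcal/mol at PBE0-D3(BJ)/def2-SVP, 12.0 kcal/mol at ωB97X-D/6-311+G(d,p), 10.4 kcal/mol at ωB97X-D/def2-SVP and 15.3 kcal/mol at ωB97M-V/def2-TZVP. Take the levels one at a time. With B3LYP-D3(BJ)/def2-SVP as the reference, PBE0-D3(BJ)/def2-SVP//B3LYP-D3(BJ)/def2-SVP moves the barrier, counted from the separated molecules, by no more than 0.2 kcal/mol, in electronic energy in the gas phase: the two values count as about the same. With B3LYP-D3(BJ)/def2-SVP as the reference, ωB97X-D/def2-SVP//B3LYP-D3(BJ)/def2-SVP gives a barrier, counted from the separated molecules, that is 6.1 kcal/mol higher, in electronic energy in the gas phase. With B3LYP-D3(BJ)/def2-SVP as the reference, ωB97X-D/6-311+G(d,p)//B3LYP-D3(BJ)/def2-SVP gives a barrier, counted from the separated molecules, that is 7.7 kcal/mol higher, in electronic energy in the gas phase.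

Last, we surround the molecules with a continuum. For the first solvent, the barrier, counted from the separated molecules, rises by 1.9 kcal/mol on the way from the gas phase into a conductor-like polarizable continuum model of acetonitrile, at B3LYP-D3(BJ)/def2-SVP, in electronic energy, and the barrier, counted from the separated molecules, rises by 2.0 kcal/mol on the way from the gas phase into the SMD (solvation model based on density) continuum model of acetonitrile, at B3LYP-D3(BJ)/def2-SVP, in electronic energy. Now the second solvent. Here the barrier, counted from the separated molecules, moves by 1.0 kcal/mol on the way from the gas phase into a conductor-like polarizable continuum model of toluene, at B3LYP-D3(BJ)/def2-SVP, in electronic energy: the two values count as about the same, and the barrier, counted from the separated molecules, rises by 2.0 kcal/mol on the way from the gas phase into the SMD (solvation model based on density) continuum model of toluene, at B3LYP-D3(BJ)/def2-SVP, in electronic energy.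

Where does the step lead? The step ends with a reaction energy of -32.2 kcal/mol at ωB97M-V/def2-TZVP//B3LYP-D3(BJ)/def2-SVP in the gas phase, in electronic energy, between the minima at the two ends of the path. The same path has a reaction energy of -34.6 kcal/mol at B3LYP-D3(BJ)/def2-SVP in the gas phase, in electronic energy, between the minima at the two ends of the path.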